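`C[C:6](=[CH2:4])[N-:5][N+:7]#[C:2]c1ccccc1Cl>>C[C:6]1=[N:5][N:7]=[C:2](c2ccccc2Cl)[CH2:4]1`

`C[C:6](=[CH2:4])[N-:5][N+:7]#[C:2]c1cccc(F)c1>>C[C:6]1=[N:5][N:7]=[C:2](c2cccc(F)c2)[CH2:4]1`

The two reactions shown share their class: either one, taken from left to right as drawn, is a 1,5-electrocyclisation of an N-vinyl nitrile imine.

The 2-chlorophenyl member and the 3-fluorophenyl member share the same reacting chain, running C4, C6, N5, N7, C2, with a methyl group on C6. On the left-hand side of each stands an open chain: the methylene end C4 is double-bonded to C6, N5 carries a formal negative charge, N7 carries a formal positive charge, and C2 is triple-bonded to N7. On the right-hand side of each stands a neutral molecule with one new ring. That ring is five-membered and holds two nitrogens side by side. The new bond is C2-C4, which joins the two ends of the chain and closes the ring. No bond is gone outright. C6-C4 drops to a single bond, N5-C6 rises to a double bond, and C2-N7 drops to a double bond. The one group that changes is the aryl group, which stands directly on C2 on both sides, on an atom whose bonds change. In the 2-chlorophenyl member, chlorine sits on the ring carbon next to the one joined to C2. In the 3-fluorophenyl member, fluorine sits one ring carbon beyond that position. Both halogens lie off the reacting chain on both sides.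

For both members the reaction energy is taken between the reactant and the product, each at its lowest located minimum, right-hand side less left-hand side; the level B3LYP-D3(BJ)/def2-SVP and electronic energy are common to the four reaction energies; in the solvent model no structure is relaxed again: reactants and products stand as optimised in the gas phase; lower means further towards the negative; at 1.0 kcal/mol or less apart, two reaction energies are too close to call. For the reaction energy in the gas phase the calculation returns -38.8 kcal/mol for the 2-chlorophenyl member and -40.7 kcal/mol for the 3-fluorophenyl member; the two differ by 1.9 kcal/mol, with the 3-fluorophenyl member the lower. The 2-chlorophenyl member's reaction energy in a conductor-like polarizable continuum model of toluene amounts to -40.6 kcal/mol, the 3-fluorophenyl member's to -43.1 kcal/mol: a difference of 2.5 kcal/mol, and the 3-fluorophenyl member lies lower. The difference, the 3-fluorophenyl member's reaction energy less the 2-chlorophenyl member's, is itself a reaction energy: that of a formal exchange, the 3-fluorophenyl member's reaction run forwards and the 2-chlorophenyl member's run backwards. Putting the conductor-like model of toluene in place of the gas phase shifts the 2-chlorophenyl member's reaction energy by -1.8 kcal/mol and the 3-fluorophenyl member's by -2.4 kcal/mol; the difference was -1.9 kcal/mol and becomes -2.5 kcal/mol: a change of 0.6 kcal/mol. Within the class (86 counted pairs from 59 reactions), a reaction energy shifts by 1.7 kcal/mol in the median, a difference by 0.3 kcal/mol (sizes only); eight in ten differences change by 0.5 kcal/mol at most; ranking is possible in the gas phase for 54 pairs: in the conductor-like model of toluene the ranking comes out the same in 49, opposite in none, too close to call in 5; this pair was itself counted. In the case of one more pair from this class, take the difference in the conductor-like model of toluene to be its value in the gas phase: within 0.5 kcal/mol of that value eight times out of ten; in 49 of the 54 ranked pairs the lower member stays the same; the 0.3 kcal/mol of a difference compares with 1.7 kcal/mol for a reaction energy on its own: at least double; the counts compare one setting with the other and give no verdict on the continuum model. For this pair the rule is off by 0.6 kcal/mol, a miss outside the 0.5 kcal/mol that covers eight pairs in ten; the ranking is the same both times: the 3-fluorophenyl member lies lower in the gas phase and in the conductor-like model of toluene.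

How often such an estimate holds was counted on some computed cases of the class; for further cases it may hold less often.

The gas-phase reaction energies are better taken from ωB97M-V/def2-TZVP, which on the same geometries gives -50.0 kcal/mol for the 2-chlorophenyl member and -52.2 kcal/mol for the 3-fluorophenyl member.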